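`COc1ccc([C@@H:4]2[CH:6]=[CH:3][O:5]2)cc1`

Four bonds have to change, O5-C4, O5-C3, C6-C4 and C3-C6, between the two sides of this drawing: `COc1ccc([C@@H:4]2[CH:6]=[CH:3][O:5]2)cc1>>COc1ccc(/[CH:4]=[CH:6]/[CH:3]=[O:5])cc1`. As drawn, from left to right, this step is a four-electron ring opening of a 2H-oxete.

The starting molecule is `COc1ccc([C@@H:4]2[CH:6]=[CH:3][O:5]2)cc1`, which contains a four-membered ring of three carbons and one oxygen. Going round that ring, C4 is bonded to O5 and to C6, C6 is double-bonded to C3, and C3 is bonded to O5, which closes the ring. C4 is the one saturated carbon of the ring. It carries a hydrogen and a benzene ring, and the drawing gives it a defined configuration as a stereocentre. The benzene ring has a methoxy group at the para position, opposite the point where C4 is attached. Both the benzene ring and the methoxy group are drawn unchanged on the two sides of the reaction. C6 and C3 each carry one hydrogen, and O5 carries nothing beyond its two ring bonds. Both sides are neutral, and no formal charge is drawn anywhere.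

The O5-C4 bond breaks, and the ring opens with it. O5-C3 rises to a double bond, C6-C4 rises to a double bond, and C3-C6 drops to a single bond. No hydrogen changes place, and no new connection appears between atoms that were unbonded. The product, `COc1ccc(/[CH:4]=[CH:6]/[CH:3]=[O:5])cc1`, is an open chain. It is new in two ways: C3 is now an aldehyde carbon bearing O5 as its carbonyl oxygen, and C4 is now an alkene carbon holding the benzene ring on a double bond drawn trans. The stereocentre at C4 is gone.

In this class one molecule passes through the saddle point; level, geometries and harmonic frequencies: B3LYP-D3(BJ)/def2-SVP, gas phase; both barriers count from the reactant at its lowest located minimum. The energy that vibrations keep at absolute zero, the zero-point energy, differs between starting point and saddle point: that difference is added. 14.3 kcal/mol in electronic energy, 13.1 kcal/mol with zero-point energy: a correction of -1.2 kcal/mol. Four in five of 212 counted reactions of the class show a correction from -2.0 kcal/mol to -1.3 kcal/mol, median -1.8 kcal/mol. For a further reaction of the class: its electronic barrier less 1.8 kcal/mol, margin 0.5 kcal/mol: enough in at least four of five counted reactions. What the median correction gives here, 12.5 kcal/mol, misses the computed 13.1 kcal/mol by 0.6 kcal/mol: outside the margin.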